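The forecaster thought first of a group transfer: a hemiaminal should hand a hydroxyl group and a hydrogen across to an imine in a single motion. The two starting molecules are `CC(N)O` and `[H]/N=C\C`, and the products are `C=CN` and `CC(N)O`. With labels the whole change is `[H]/[N:6]=[CH:4]\C.N[CH:1]([OH:9])[CH3:2]>>N[CH:1]=[CH2:2].C[CH:4]([NH2:6])[OH:9]`. To fix the names, partner A is `CC(N)O`, which bears C1, C2, H2 and O9, and partner B is `[H]/[N:6]=[CH:4]\C`, which bears C4 and N6.

What has to happen can be read from the drawings. O9 sits on C1 and must end up on C4. H2 sits on C2, the methyl carbon next to C1, and must end up on N6. C1-O9 breaks, C2-H2 breaks, O9-C4 forms and H2-N6 forms. C1-C2 rises to a double bond and C4-N6 drops to a single bond. The reacting atoms C1, C2, H2, N6, C4 and O9 form a ring of six atoms at the transition state. On the product side a hemiaminal stands again, now built on C4, next to an enamine made from C1 and C2.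

On the barrier, the forecaster reasoned that breaking a carbon-oxygen single bond and a carbon-hydrogen bond in one motion should be costly. It reasoned that nothing in the structures would strongly help the oxygen to leave. The amino group on C1 was expected to lend some electron density to that carbon as the oxygen departs. The methyl group on C4 was thought to be a spectator, so the forecaster expected only limited relief from the substituents.

On the look of the transition state, the forecaster argued from the balance of the two sides. A hemiaminal is used and a hemiaminal is made, so the forecaster expected the step to be close to neutral in energy. An exchange of oxygen between two carbons of that kind should then have its transition state in the middle of the path. The oxygen was expected to sit roughly midway between C1 and C4. The forecaster guessed the breaking carbon-oxygen bond to be somewhat the shorter of the two, and it reasoned, mistakenly, that this should follow from a mildly unfavourable energy balance, which by Hammond's postulate points instead to a later transition state and a longer breaking bond.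

Now the calculated geometry, starting with the oxygen that changes carbons. The departing bond starts as C1-O9 measuring 1.41 Å at the reactant end of the path, and the optimised saddle point has C1-O9 measuring 2.15 Å at the transition state. For this bond, the forecast of 1.95 Å for C1-O9 came out 0.20 Å too short. On the other side of the oxygen the saddle point shows O9-C4 measuring 1.88 Å, on the way to O9-C4 measuring 1.45 Å at the product end of the path. The blind forecast of 2.05 Å for O9-C4 at the transition state came out 0.17 Å too long.

The hydrogen is the other thing in transit. At the same geometry the structure has C2-H2 measuring 1.27 Å and H2-N6 measuring 1.46 Å.

Lengths alone do not say how far each bond has come, and bond orders help here; by bond order is meant the Wiberg bond order in the IAO basis, by charge the IAO charge, at B3LYP-D3(BJ)/def2-SVP. For the oxygen, C1-O9 stands at 71% of its change in bond order at the transition state, while O9-C4 stands at 48% of its change in bond order. For the hydrogen, C2-H2 stands at 42% of its change in bond order, and H2-N6 stands at 37% of its change in bond order. Within partner A, C1-O9 is further along than C2-H2 at the transition state. Over the whole set, on average the four forming and breaking bonds stand at 50% of their change in bond order at the transition state. As to where on the path the saddle point lies, the blind forecast that the transition state would be central holds: the transition state is central.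

That leaves the cost. A word on the convention: what follows is electronic energy at M06-2X/def2-TZVP on geometries from B3LYP-D3(BJ)/def2-SVP in the gas phase wherever nothing else is named, with each barrier counted from the separated molecules. The two sides are separated by a 1.5 kcal/mol reaction energy in electronic energy between the separate, relaxed molecules of the two sides at M06-2X/def2-TZVP//B3LYP-D3(BJ)/def2-SVP in the gas phase. Bending the two molecules into the shape they have at the saddle point is shared unevenly: the electronic distortion energy of partner B at B3LYP-D3(BJ)/def2-SVP in the gas phase, 10.5 kcal/mol, is smaller than that of partner A, 59.4 kcal/mol. Set against this is an electronic interaction energy of -23.0 kcal/mol between the two distorted partners at the transition state at B3LYP-D3(BJ)/def2-SVP in the gas phase. On the level of the geometries the calculation gives a barrier in electronic energy above the separated molecules at B3LYP-D3(BJ)/def2-SVP in the gas phase that comes to 47.0 kcal/mol. The climb that counts for the comparison is a barrier in electronic energy above the separated molecules at M06-2X/def2-TZVP//B3LYP-D3(BJ)/def2-SVP in the gas phase that comes to 59.0 kcal/mol. On the height of that climb, the blind forecast of 43.0 kcal/mol for the barrier in electronic energy above the separated molecules at M06-2X/def2-TZVP//B3LYP-D3(BJ)/def2-SVP in the gas phase came out 16.0 kcal/mol too low.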